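In `[CH:4]#[N+:5][CH2-:8].CC[C:1]1=[CH:7]CCCC1>>CC[C@@:1]12CCCC[C@@H:7]1[CH2:8][N:5]=[CH:4]2` the bonds to be made are C4-C1 and C8-C7. The step drawn here, read from left to right, is a 1,3-dipolar cycloaddition of a nitrile ylide to an alkene. The nitrile ylide `[CH:4]#[N+:5][CH2-:8]` is a three-atom chain: C4 is a terminal carbon bearing one hydrogen and joined by a triple bond to N5, N5 carries a formal positive charge, and C8 is a methylene end with a formal negative charge. The partner `CC[C:1]1=[CH:7]CCCC1` is a cyclohexene with a six-membered carbon ring. Its double bond runs between C1, which bears an ethyl group, and C7, which bears one hydrogen. C4 bonds to the ethyl-bearing C1, and C8 bonds to C7. The C1-C7 double bond drops to a single bond. The product `CC[C@:1]12[CH:4]=[N:5][CH2:8][C@H:7]1CCCC2` is neutral and holds a new five-membered ring of C1, C4, N5, C8 and C7, fused to the six-membered ring through C1 and C7. In it N5 is doubly bonded to C4, C1 is a quaternary carbon that keeps the ethyl group, and C7 keeps its hydrogen. Both barriers are electronic energies in the gas phase, counted from the separated molecules, on geometries from B3LYP-D3(BJ)/def2-SVP. From M06-2X/def2-TZVP to ωB97M-V/def2-TZVP this step's barrier goes from 14.6 kcal/mol to 14.0 kcal/mol: by -0.6 kcal/mol. Computed alike, 250 steps of its class show a median move of -0.2 kcal/mol; the middle eight tenths reach from -0.5 kcal/mol to +0.1 kcal/mol: this step lies under the lower end of that span. At -0.2 kcal/mol the class's median move adds little, so the allowance matters most; for a next step of this class computed alike, add the class's median to its barrier at M06-2X/def2-TZVP and allow 0.3 kcal/mol either way for the barrier at ωB97M-V/def2-TZVP: eight of ten or more of the steps counted came within the allowance. This step's own barriers, 14.6 kcal/mol at M06-2X/def2-TZVP and 14.0 kcal/mol at ωB97M-V/def2-TZVP, differ by 0.6 kcal/mol; the sum with the median, 14.4 kcal/mol, is 0.4 kcal/mol off, outside the allowance. This step is one of the 250 steps counted.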